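`[CH2:9]=[CH:2][CH:1]=[CH2:5].C[N:8](C)/[CH:7]=[CH:3]/C=O`

Look at the two structures with me, and start where the forecaster started. The forecaster thought at once of a ring closure in which a four-carbon chain adds across a double bond. That much you can read from the drawing yourself. C9-C7 forms, C5-C3 forms, and a six-membered carbocycle results that carries the dimethylamino group and the aldehyde group on neighbouring carbons. To keep the names straight, partner A is `[CH2:9]=[CH:2][CH:1]=[CH2:5]`, which bears C1, C2, C5 and C9, and partner B is `C[N:8](C)/[CH:7]=[CH:3]/C=O`, which bears C3, C7 and N8.

What did the forecaster make of the alkene with nitrogen at one end and the aldehyde at the other? The forecaster reasoned that the amino group on C7 would feed electron density through the double bond into the aldehyde on C3. It reasoned that this donation should push the empty orbital of that molecule up in energy, so that its interaction with the filled orbital of the unsubstituted chain would be weakened. The forecaster expected the climb to exceed that of a plain enal for this reason, and it expected the cost of bringing two free molecules into one to come on top.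

And the two new bonds? The forecaster pictured C7 as the carbon with positive character and with the largest share of the empty orbital, so C9 should engage it more tightly. C3 was thought to be made nucleophilic by the same donation, so C5-C3 should be the longer contact at the saddle point. The forecaster judged that a sluggish pair of this kind would reach its saddle point somewhat further along, while the new bonds should still be clearly stretched; its guess for the position was central.

Now to the calculation, and geometry comes before energy. How does the path run? Here the path runs in one stage, and the saddle point on it carries a single imaginary frequency of 505i cm-1. Take the bond at the nitrogen-bearing carbon. The optimised saddle point has a C9-C7 distance of 2.17 Å at the transition state. On this contact, the forecast of 2.18 Å for C9-C7 is 0.01 Å longer than the calculated value and counts as a hit. Turn to the bond at the aldehyde-bearing carbon, where you find a C5-C3 distance of 2.20 Å. The forecast of 2.45 Å for C5-C3 is 0.25 Å longer than the calculated value.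

How far have these two bonds come? You need a convention for that question: by bond order is meant the Wiberg bond order in the IAO basis, by charge the IAO charge, at B3LYP-D3(BJ)/def2-SVP. With it in hand, the bond order of C9-C7 at the transition state, 0.40, and that of C5-C3, 0.40, are about the same. Expressed as progress, the two forming bonds have made 41% of their change in bond order on average at the transition state, and the structure shows a synchronicity of 1.00 at the transition state. The vibration that carries the system over the top tells you how the motion is shared: of the stretching of the two forming bonds in the imaginary mode, C9-C7 makes up 51%. As for where the saddle point sits along the way, the blind forecast that the transition state would be central holds: this is a central transition state.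

Before any energy, fix the terms: the level is ωB97X-D/def2-TZVP//B3LYP-D3(BJ)/def2-SVP in the gas phase and the energies are given in free energy (low modes after Grimme, 1 atm), unless something else is named; a barrier is counted from the separated molecules. What do the frontier orbitals of the two molecules say? Between the two possible pairings, the gap from the HOMO of partner A to the LUMO of partner B at B3LYP-D3(BJ)/def2-SVP, 5.7 eV, is larger than the gap from the HOMO of partner B to the LUMO of partner A at B3LYP-D3(BJ)/def2-SVP, 4.8 eV. What does it cost to bend each molecule into shape? In the calculation the 24.9 kcal/mol of electronic energy to distort partner A, the 16.7 kcal/mol of electronic energy to distort partner B and the electronic interaction energy of -22.0 kcal/mol between them add up to the barrier of 19.6 kcal/mol in electronic energy above the separated molecules at B3LYP-D3(BJ)/def2-SVP in the gas phase.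

Does the choice of functional matter for the free-energy climb? Two cheaper treatments on the same geometry give you a feel for the spread. One yields a barrier in free energy (low modes after Grimme, 1 atm) above the separated molecules at PBE0-D3(BJ)/def2-SVP//B3LYP-D3(BJ)/def2-SVP in the gas phase that comes to 33.1 kcal/mol. Another yields a barrier in free energy (low modes after Grimme, 1 atm) above the separated molecules at B3LYP-D3(BJ)/def2-TZVP//B3LYP-D3(BJ)/def2-SVP in the gas phase that comes to 39.3 kcal/mol. On the far side of the hill lies the ring, with a reaction energy of -12.2 kcal/mol in free energy (low modes after Grimme, 1 atm) between the separate, relaxed molecules of the two sides at ωB97X-D/def2-TZVP//B3LYP-D3(BJ)/def2-SVP in the gas phase. How high, then, is the hill itself at the reference treatment? The computed result is a barrier in free energy (low modes after Grimme, 1 atm) above the separated molecules at ωB97X-D/def2-TZVP//B3LYP-D3(BJ)/def2-SVP in the gas phase that comes to 42.2 kcal/mol. Set against that height, the blind forecast of 31.0 kcal/mol for the barrier in free energy (low modes after Grimme, 1 atm) above the separated molecules at ωB97X-D/def2-TZVP//B3LYP-D3(BJ)/def2-SVP in the gas phase lies 11.2 kcal/mol under the calculated value.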